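`CCC/[N:7]=[CH:8]/[C:4](C(=O)OC)=[N+:3]=[N-:6]`

We have one bond to make at this whiteboard, N7-N6, and the drawing marks none as broken outright. Here is the reaction, with labels on the reacting atoms: `CCC/[N:7]=[CH:8]/[C:4](C(=O)OC)=[N+:3]=[N-:6]>>CCC[n:7]1[cH:8][c:4](C(=O)OC)[n:3][n:6]1`. The step drawn here, read from left to right, is a ring closure of an alpha-diazoimine to a 1,2,3-triazole.

Let us read the left side slowly. N7 is the imine nitrogen; it carries the propyl chain and is joined to C8 by a double bond. C8 holds one hydrogen and a single bond to C4. C4 bears the ester group, and from C4 the diazo unit runs out through N3 to the terminal nitrogen N6. N3 has the formal positive charge, N6 the formal negative charge. Walk the chain and we pass N7, C8, C4, N3 and N6, so the new bond joins the two ends of this chain.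

The right side has a five-membered ring. The propyl chain stays on N7 there, and the ester group stays on C4. In that drawing N7-C8 and C4-N3 each drop to a single bond and C8-C4 rises to a double bond.

We will keep our eyes on N7-N6 along the way, from the reactant end to the product end. From here on we want numbers alongside the drawing. For all of them, what follows is electronic energy at B3LYP-D3(BJ)/def2-SVP in the gas phase wherever nothing else is named, with each barrier counted from the minimum at the reactant end of the path. Bond orders are Wiberg bond orders in the IAO basis. As for its shape, the path runs in one stage.

How high is the climb from the reactant end? The calculation finds a 7.1 kcal/mol barrier in electronic energy above the minimum at the reactant end of the path at B3LYP-D3(BJ)/def2-SVP in the gas phase. Beside it stands a 9.4 kcal/mol barrier in electronic energy above the minimum at the reactant end of the path at ωB97M-V/def2-TZVP//B3LYP-D3(BJ)/def2-SVP in the gas phase.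

Where does the transition state lie? The transition state lies at 34% of the stretch of the path in which the bonds change.

How far has the bond change come there? Judged by how far the bond change has come at the transition state, 22% (under 40% early, over 60% late), the transition state is early; the per cent of the stretch says where it lies on the way, which is another measure.

Turning to the gap between N7 and N6, we note that at 34% of the stretch of the path in which the bonds change the electronic energy at B3LYP-D3(BJ)/def2-SVP in the gas phase is 7.1 kcal/mol above the minimum at the reactant end of the path, with N7-N6 at 2.27 Å (bond order 0.31).

At what point of the stretch does N7-N6 pass the middle of its change? N7-N6 reaches half of its change at 64% of the stretch of the path in which the bonds change.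

Once more we look at the pair N7 and N6, and at 97% of the stretch of the path in which the bonds change the electronic energy at B3LYP-D3(BJ)/def2-SVP in the gas phase is 11.1 kcal/mol below the minimum at the reactant end of the path, with N7-N6 at 1.46 Å (bond order 1.12).

The point at 97% of that stretch is not the path's end: its energy stands 7.1 kcal/mol above the minimum at the product end of the path. The step as drawn has a reaction energy in electronic energy between the minima at the two ends of the path at B3LYP-D3(BJ)/def2-SVP in the gas phase that comes to -18.2 kcal/mol.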